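`C[Si](C)(C)[C:3]1=[CH:5][CH2:1][C:9](=O)[O:2][CH2:4]1>>C[Si](C)(C)[C:3]([CH:5]=[CH2:1])=[CH2:4].O=[C:9]=[O:2]`

`O=[C:9]1[CH2:1][CH:5]=[C:3](C(F)(F)F)[CH2:4][O:2]1>>O=[C:9]=[O:2].FC(F)(F)[C:3]([CH:5]=[CH2:1])=[CH2:4]`

Each of the two reactions drawn here, read from left to right, is a retro-hetero-Diels-Alder loss of carbon dioxide from a 3,6-dihydro-2-pyranone to a diene.

The single change between the two structures is the group on C3: the trimethylsilyl member carries a trimethylsilyl group there, and the trifluoromethyl member a trifluoromethyl group. The rest of the two drawings is alike. Each reactant is a six-membered ring with one ring oxygen and one carbonyl carbon, a cyclic ester. Round the ring, C3 is double-bonded to C5, C5 is joined to the methylene carbon C1, C1 to the carbonyl carbon C9, C9 to the ring oxygen O2, O2 to the methylene carbon C4, and C4 to C3. In both members two ring bonds break, C1-C9 and C4-O2, and no bond forms between atoms that were apart. C3-C5 drops to a single bond. C1-C5 rises to a double bond, as do C3-C4 and O2-C9. The changed group sits on C3, an atom that neither gains nor loses a bond, and next to C4, which loses its bond to O2. Each member gives two products: carbon dioxide, built from C9, O2 and the carbonyl oxygen, and a diene whose carbon chain runs C1, C5, C3, C4, with the changed group on the inner carbon C3.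

Each structure is the one optimised at B3LYP-D3(BJ)/def2-SVP, whatever the level of its energy; the barriers are given in electronic energy, in the gas phase; which barrier is the lower is said only for gaps over 1.0 kcal/mol; both members' barriers are counted from the reactant at its lowest located minimum.

At B3LYP/def2-SVP, the trimethylsilyl member has a barrier of 41.3 kcal/mol and the trifluoromethyl member one of 43.0 kcal/mol; the gap is 1.7 kcal/mol, and the lower barrier is the trimethylsilyl member's.

The trimethylsilyl member's barrier stands at 40.3 kcal/mol and the trifluoromethyl member's at 42.2 kcal/mol at B3LYP-D3(BJ)/def2-SVP, a gap of 1.9 kcal/mol with the trimethylsilyl member as the lower.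

Set against B3LYP/def2-SVP, B3LYP-D3(BJ)/def2-SVP moves the trimethylsilyl member's barrier by -1.0 kcal/mol and the trifluoromethyl member's by -0.8 kcal/mol: the gap (the trifluoromethyl member's barrier less the trimethylsilyl member's) goes from +1.7 kcal/mol to +1.9 kcal/mol and so moves by 0.2 kcal/mol.

With 387 pairs of 306 reactions of this class counted, the sizes of the moves have these medians: 0.9 kcal/mol for a barrier, 0.4 kcal/mol for a gap; for eight of ten gaps the move is 1.0 kcal/mol or less; where the gap is called at B3LYP/def2-SVP, in 253 pairs, the order holds at B3LYP-D3(BJ)/def2-SVP in 236, turns in none and is too close to call in 17; this pair is one of those counted.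

As for a further pair of this class, take the gap at B3LYP/def2-SVP as the estimate of the gap at B3LYP-D3(BJ)/def2-SVP, usually to within 1.0 kcal/mol; a single barrier is another matter: its median move, 0.9 kcal/mol, is at least twice the gap's, 0.4 kcal/mol; how true either level is lies outside these numbers.

Worked on this pair: a move of 0.2 kcal/mol, within the allowance of 1.0 kcal/mol; and the order stands: the lower barrier is the trimethylsilyl member's at B3LYP/def2-SVP and at B3LYP-D3(BJ)/def2-SVP.

How often such an estimate holds was counted on some computed cases of the class; for further cases it may hold less often.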